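Look at what sits on the two reacting carbons in `C/[CH:9]=[CH:3]/[N-:1][N+:2]#[C:7]c1ccc(Br)cc1>>C[C@H:9]1[CH:3]=[N:1][N:2]=[C:7]1c1ccc(Br)cc1`: C7 carries a phenyl ring with bromine para to the point of attachment, and C9 carries a methyl group and one hydrogen.

The step drawn here, read from left to right, is a 1,5-electrocyclisation of an N-vinyl nitrile imine.

On the left is an open, charged chain that runs from the methyl group through C9, C3, N1 and N2 to C7. C9 and C3 are joined by a trans double bond, and C3 bears one hydrogen. N1, bonded to C3, carries the formal minus charge. N2 carries the formal plus charge and is triple-bonded to C7. On the right is a neutral five-membered ring with its two nitrogens side by side. The new bond is C7-C9, and it closes that ring; no link between atoms is gone from the drawing. C3-C9 drops to a single bond. N1-C3 rises to a double bond. C7-N2, triple on the left, is a double bond on the right. The formal charges on N1 and N2 are absent on the right. C9 has four different partners in the ring compound, namely the methyl group, its hydrogen, C3 and C7, and it is drawn as a stereocentre of one defined configuration.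

The energies are electronic, in the gas phase; both levels are run on one set of geometries, from B3LYP-D3(BJ)/def2-SVP; each reaction energy is taken between the reactant and the product, each at its lowest located minimum. At B3LYP-D3(BJ)/def2-SVP this step's reaction energy is -36.6 kcal/mol; at ωB97M-V/def2-TZVP it is -49.8 kcal/mol: a shift of -13.2 kcal/mol. In this class, with 153 steps counted, the shift has a median of -11.4 kcal/mol, eight of ten from -12.7 kcal/mol to -10.4 kcal/mol; this step, one of those counted, lies under that span. For a further step in this class, the reaction energy at ωB97M-V/def2-TZVP is estimated as the one at B3LYP-D3(BJ)/def2-SVP less 11.4 kcal/mol, usually to within 1.3 kcal/mol (how far that span reaches from its median); it is the shift's spread that the margin measures: how near either level comes to the true value is another matter. For this step the rule yields -36.6 kcal/mol less 11.4 kcal/mol, that is -48.0 kcal/mol; the value computed at ωB97M-V/def2-TZVP is -49.8 kcal/mol, a gap of 1.8 kcal/mol, outside the margin; taken over unchanged, the value at B3LYP-D3(BJ)/def2-SVP would lie 13.2 kcal/mol from the one at ωB97M-V/def2-TZVP.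

How often such an estimate holds was counted on some computed cases of the class; for further cases it may hold less often.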